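Take the bonds to be made and broken straight from the drawing on the board: `Clc1ccc([C@H:5]2[CH:1]=[CH:7][CH2:6][CH:9]=[CH:4]2)cc1>>Clc1ccc(-[c:5]2[cH:1][cH:7][cH:6][cH:9][cH:4]2)cc1.[H][H]`. The step drawn here, read from left to right, is a loss of dihydrogen from a cyclohexa-1,4-diene to an arene. Which bonds are they? One bond forms, H5-H6, and it joins two hydrogen atoms that start on different carbons of the same ring. Two bonds break, H5-C5 and C6-H6. You can check that list yourself by following the hydrogens on C5 and C6 across the arrow.

What do you have on each side? On the left stands the diene `Clc1ccc(C2C=CCC=C2)cc1`: a ring of six carbon atoms with two double bonds and a single substituent, a para-chlorophenyl group. On the right stand two molecules. One is the arene `Clc1ccc(-c2ccccc2)cc1`, a biphenyl with one chlorine at a para position. The other is dihydrogen, `[H][H]`.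

Now walk round the ring, because you need to see how the two reacting carbons are placed. Start at C5 and go through C1 and C7 to reach C6. Go on through C9 and C4 and you are back at C5. C5 and C6 therefore stand across the ring from each other.

What sits on these two carbons? C5 bears H5 and the para-chlorophenyl group, and that link to the aryl ring stays in place from left to right. C6 bears H6 and a second hydrogen. That second hydrogen stays on C6, and no other group sits there. Next to C5 stand C1 and C4, and next to C6 stand C7 and C9. Each of these four carbons bears one hydrogen and nothing else.

And the ring bonds? C5-C1, C5-C4, C7-C6 and C6-C9 are drawn single in the diene, and each gains double-bond character in the arene. C1-C7 and C9-C4 are drawn double in the diene and become ring bonds of the arene, with their order going down. That makes nine bonds in all on your list: three that form or break and six that change their order.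

Energies are electronic, at B3LYP-D3(BJ)/def2-SVP in the gas phase, counted from the minimum at the reactant end of the path; how far a bond has come means the share made of its change in Wiberg bond order between the path's two ends. 45.2 kcal/mol up to the saddle point, -6.5 kcal/mol from end to end of the path. At the saddle point H5-H6 measures 1.05 Å (bond order 0.40), H5-C5 measures 1.50 Å (bond order 0.46) and C6-H6 measures 1.46 Å (bond order 0.49). At the saddle point the three forming and breaking bonds have come 46% of their way on the mean; its class, 45 steps computed alike, has a median of 47%, with eight of ten from 46% to 48%: this step lies at the lower edge of that span. Halved at the median of their reaction energies, -3.4 kcal/mol, these steps show a median of 46% at the saddle points of the more downhill half and of 48% in the other half: in this class the bonds have come less far at the saddle points of the more downhill steps; this step is of the more downhill half. Beside two other classes computed alike, from the most downhill on, each with its median reaction energy and the median of how far the bonds have come at its saddle points: 67 steps of the kind an allylboration of an aldehyde: -36.4 kcal/mol, 38%; 415 steps of the kind a 1,3-dipolar cycloaddition of a nitrone to an alkene: -20.9 kcal/mol, 39%; this step's own class, 45 steps: -3.4 kcal/mol, 47%.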